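The step `[H]/[N:1]=[C:8](/[C:4](O)=[C:5](/C)O)[NH2:9]>>C[C:5](O)([C:4](O)=[C:8]=[NH:1])[NH2:9]` starts from a chain C8, C4, C5 that ends in a methyl group: C8 bears two nitrogens, the amino nitrogen N9 and the imine nitrogen N1, C4 next to it bears a hydroxyl group, and C5 bears a second hydroxyl group and the methyl group. What is called its class here: steps of two public data sets, computed anew, whose bonds form, break and change in order between the same elements and in the same pattern as this one's. The reactant is an amidine at C8 joined to an enediol across C4 and C5. C4 and C5 share the carbon-carbon double bond, C8 and N1 share a second double bond, and the single bond C4-C8 links the two units. No hydrogen sits on C4, C5 or C8. N1 carries one hydrogen and N9 carries two. C8 and C5 both bond to C4 and have no bond to each other, so the nitrogen that changes partners travels between two carbons flanking C4. In the step, C8-N9 breaks and C5-N9 forms, with N9 keeping both of its hydrogens. C4-C5 drops to a single bond and C4-C8 rises to a double bond. C8-N1 is drawn double on both sides. Each hydroxyl group stays on its carbon, and no hydrogen changes its atom. At the saddle point C4, C5, N9 and C8 form a ring of four atoms, and N1 lies outside that ring. The product is a ketenimine: C8 now bears only C4 and N1, with double bonds to both, and C5 is a saturated carbon bearing the methyl group, a hydroxyl group, N9 and C4. Electronic energies in the gas phase, barriers from the minimum at the reactant end of the path; both levels on geometries from B3LYP-D3(BJ)/def2-SVP. This step's barrier is 69.3 kcal/mol at B3LYP/def2-SVP and 68.7 kcal/mol at B3LYP-D3(BJ)/def2-SVP: it moves by -0.6 kcal/mol. Among the 181 steps of its class computed alike the median move is -0.4 kcal/mol; between -1.1 kcal/mol and +0.1 kcal/mol lie eight of ten: this step lies inside that span. The class's median move, -0.4 kcal/mol, is small: what counts on a next step of this class computed alike is the allowance: the barrier at B3LYP/def2-SVP with the median added came within 0.7 kcal/mol of the barrier at B3LYP-D3(BJ)/def2-SVP in eight of ten or more of these steps. This step's own sum, 68.9 kcal/mol, misses its barrier at B3LYP-D3(BJ)/def2-SVP by 0.2 kcal/mol: within the allowance; taken as it is, the barrier at B3LYP/def2-SVP misses that at B3LYP-D3(BJ)/def2-SVP by 0.6 kcal/mol; this step is itself among the 181 steps counted.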